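How high is the barrier for this step? Here it is: `[Rh+2:5]<-1<-2<-3<-4(<-[n:6]5c(-c6cncc[cH:1]6)nc6c(c5N5CCc7ccccc7C5)cccc6)(<-[cH-]5[cH]4[cH]1[cH]2[cH]53)[O:3]C(=[O:2])C>>[Rh+2:5]<-1<-2<-3<-45(<-[O:3]=C([OH:2])C)(<-[n:6]6c(N7Cc8c(cccc8)CC7)c7c(cccc7)nc6-c6[c:1]5ccnc6)<-[cH]5[cH]1[cH]4[cH-]2[cH]53`. What happens here is a carbon-hydrogen cleavage at rhodium in which a bound carboxylate takes the hydrogen. In the drawing Rh5-C1 and H1-O2 form while C1-H1 breaks. The origin of energies and structures is the neural network potential OrbMol v2. Arrows mark atoms through which ligands lend electrons to the metal, and neighbouring carbons with arrows are held side-on as one unit. The ligands on Rh5 at the start include cyclopentadienyl and acetate. Besides those, the quinazoline nitrogen N6 sits on Rh5. One carbon beside N6 carries the pyridine ring that holds C1, and the other carries a tetrahydroisoquinoline through its ring nitrogen. O3 is the acetate oxygen on Rh5, and O2 is its partner. Joining C1 to Rh5 closes a five-membered ring through N6. At the start C1 is within reach of Rh5, a contact that is not drawn. The start is the form with one carboxylate arm free, and the cost of reaching it from the chelate is left out.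

The forecaster saw the kind of step, the drawing and a short note on the start, and no number, and it read the start as a pre-organised complex: the pyridyl ring was turned so that C1 and H1 already leaned on Rh5, leaving mainly the swing of the free oxygen O2 onto H1 through a six-membered arrangement. It judged the cationic metal under an unsubstituted ring to be quite electrophilic and able to polarise the C1-H1 bond, and it took the pyridine nitrogen to make H1 more acidic and to strengthen the growing metal-aryl bond, which pointed to a modest barrier. The bulky tetrahydroisoquinoline beside N6 crowded the metal and twisted the link between the rings, and it reckoned that flattening into the five-membered metallacycle would cost enough strain to keep the barrier from being trivial and to limit the driving force. With acetic acid left on the metal through O3, and a strong metal-aryl bond paired with a strong oxygen-hydrogen bond, it called the step mildly downhill. At the saddle it pictured the bond from carbon to metal as largely formed, the C1-H1 bond as substantially stretched, and the proton about midway to O2.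

Geometry first. Rh5-C1 moves from 2.56 Å through 2.21 Å at the saddle point to 2.00 Å. For Rh5-C1 at the transition state the guess, 2.21 Å, equals what was computed. C1-H1 is 1.08 Å before the step and 1.27 Å in the transition state, and H1-O2 goes from 1.39 Å at the saddle to 0.98 Å after the step. The guess for C1-H1 in the transition structure, 1.35 Å, proved 0.08 Å too long. The angle C1-H1-O2 is 166° at the saddle, and the angle O3-Rh5-C1 measures 97° at the transition state. The angle N6-Rh5-C1 is 78° in the transition structure and 80° after the step. Rh5-O3 stands at 2.07 Å at the saddle point, against 2.05 Å before the step and 2.15 Å after the step.

Now the energies. OrbMol v2 was fitted to ωB97M-V/def2-TZVPD; a small network trained at that level on like steps corrected the electronic energies. Electronic energies hold no zero-point energy, while a hydrogen moves in this step. The system holds a single positive charge overall, with no counterion. Barriers count from the starting form, in gas-phase electronic energy. This step has an activation barrier of 9.0 kcal/mol. One starting conformer underlies the barrier. The guess of 9.0 kcal/mol for the barrier met the computed value. Counted from the start, the final form is 17.0 kcal/mol lower, and the final form faces an activation barrier of 26.0 kcal/mol for the way back. The guess for the end minus the start, -4.0 kcal/mol, proved 13.0 kcal/mol too high.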